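Let us write it on the board and take our time: `[H]/N=[C:5](/C)[O:7]C(C)(C)C.C[CH3:2]>>[H]/N=[C:5](/C)[CH2:2]C.CC(C)(C)[OH:7]`. The forecaster thought of a four-center exchange, a saturated carbon-hydrogen bond adding across a carbon-oxygen single bond. Partner A is `C[CH3:2]`, which bears C2 and H2, and partner B is `[H]/N=[C:5](/C)[O:7]C(C)(C)C`, which bears C5 and O7. Two bonds form, C2-C5 and O7-H2, and two break, H2-C2 and O7-C5. On the left, C5 carries a methyl group and a double bond to nitrogen, and O7 links C5 to a tert-butyl group. On the right we read an imine whose C5 bears an ethyl group, and a tertiary alcohol with the former H2 on O7. The reacting atoms make a ring of four atoms at the transition state, running from C2 through C5 and O7 to H2.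

What was expected of this ring? The forecaster reasoned that H2 is neither acidic nor hydridic and that no base is on hand. It reasoned that the ring forces H2 to bridge C2 and O7 at a sharp angle. The forecaster expected poor overlap for the hydrogen transfer and for the carbon-carbon formation alike. The forecaster argued that C2 must turn partly carbanion-like while its hydrogen is shared, and that this is strongly disfavoured. The forecaster assumed that C5 should be somewhat electrophilic through the nitrogen. The tert-butyl group was thought to make O7 a decent leaving fragment, and that help should ease the cost only slightly. From these points the forecaster inferred a figure for the barrier. For the geometry, the forecaster expected C2-C5 to be still incomplete at the saddle point, and it expected O7-H2 to have come a good way. The forecaster reasoned that bond forming and bond breaking balance in this exchange, so the saddle point should lie near the middle of the path.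

Now we turn to the calculation, and we begin with the shape of the path: the path runs in one stage. One convention goes on the board before any energy: what follows is electronic energy at ωB97M-V/def2-TZVP on geometries from B3LYP-D3(BJ)/def2-SVP in the gas phase wherever nothing else is named, with each barrier counted from the complex of the two partners. Between the two ends of the path the calculation has a reaction energy of -1.2 kcal/mol in electronic energy between the minima at the two ends of the path at ωB97M-V/def2-TZVP//B3LYP-D3(BJ)/def2-SVP in the gas phase. And how high is the climb between them? The barrier in electronic energy above the complex of the two partners in the gas phase, always with the saddle point and the minima on both sides as optimised at B3LYP-D3(BJ)/def2-SVP, comes to 82.7 kcal/mol at B3LYP-D3(BJ)/def2-SVP, 88.3 kcal/mol at M06-2X/def2-TZVP and 88.0 kcal/mol at ωB97M-V/def2-TZVP. The blind forecast of 75.0 kcal/mol for the barrier in electronic energy above the complex of the two partners at ωB97M-V/def2-TZVP//B3LYP-D3(BJ)/def2-SVP in the gas phase came out 13.0 kcal/mol too low.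

What does each partner pay for its shape at the saddle point? The electronic distortion energy of partner A at B3LYP-D3(BJ)/def2-SVP in the gas phase, 27.9 kcal/mol, is smaller than that of partner B, 52.1 kcal/mol. Once the two distorted partners meet, we write down an electronic interaction energy of -1.7 kcal/mol between the two distorted partners at the transition state at B3LYP-D3(BJ)/def2-SVP in the gas phase. For the frontier orbitals, the gap from the HOMO of partner B to the LUMO of partner A at B3LYP-D3(BJ)/def2-SVP, 8.7 eV, is smaller than the gap from the HOMO of partner A to the LUMO of partner B at B3LYP-D3(BJ)/def2-SVP, 10.1 eV.

Let us draw the ring itself. Take the carbon-carbon contact: the optimised structure has C2-C5 measuring 2.15 Å at the transition state, and the path ends with C2-C5 measuring 1.52 Å at the product end of the path. The blind forecast of 2.10 Å for C2-C5 at the transition state came out 0.05 Å too short, which counts as a hit. Then the oxygen-hydrogen contact, where the saddle point carries O7-H2 measuring 1.24 Å, and the path ends with O7-H2 measuring 0.97 Å at the product end of the path. The blind forecast of 1.30 Å for O7-H2 at the transition state came out 0.06 Å too long, which counts as a hit. The carbon-hydrogen bond on the breaking side has H2-C2 measuring 1.10 Å at the reactant end of the path and then H2-C2 measuring 1.38 Å at the transition state. The carbon-oxygen bond has O7-C5 measuring 1.36 Å at the reactant end of the path and then O7-C5 measuring 1.91 Å at the transition state.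

How far has each bond come? One more convention helps us here: bond orders are Wiberg bond orders in the IAO basis and charges are IAO charges, at B3LYP-D3(BJ)/def2-SVP. For the two new bonds we note C2-C5 with a bond order of 0.33 at the transition state and O7-H2 with a bond order of 0.38. On the breaking side, the bond order of H2-C2 at the transition state, 0.39, and that of O7-C5, 0.39, are about the same. Measured as progress, C2-C5 has covered 33% of the way to its product bond order at the transition state, and O7-H2 has covered 44% of the way to its product bond order. For the pair that breaks, H2-C2 has covered 60% of the way to its product bond order, and O7-C5 has covered 63% of the way to its product bond order. Setting the pairs across the ring, at the transition state, H2-C2 is further along than C2-C5, and at the transition state, C2-C5 is less advanced than O7-C5.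

We also follow the charge between the partners: partner A has given up 0.11 e of charge at the transition state, and partner B has taken up 0.11 e of charge at the transition state. The migrating hydrogen shows a charge of 0.12 e on H2 at the reactant end of the path and then a charge of 0.28 e on H2 at the transition state.

That leaves the place of the saddle point on the path. The four forming and breaking bonds have made 50% of their change in bond order on average, and we add a synchronicity of 0.85 at the transition state to the board. The blind forecast that the transition state would be central holds: the saddle point is central.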